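Student: How do I read this step, from the drawing to the barrier?

Tutor: Start with the drawing and leave the energies aside for a while. Here is the step with its reacting atoms labelled: `COC(OC)/[C:6](=[C:7](\C)[N-:4][N+:1]#[C:5]C)[CH3:10]>>COC(OC)[C:6](/[C:7](C)=[N:4]\[N:1]=[CH:5]\C)=[CH2:10]`

Read the left side atom by atom. C5 carries a methyl group and is triple-bonded to N1, which bears the formal positive charge. N1 is joined to N4, which bears the formal negative charge. N4 sits on C7, and C7 carries a second methyl group and a double bond to C6. C6 carries two groups of its own: the dimethoxymethyl group and the methyl carbon C10. H10 is one of the three hydrogens on C10. So the carbon that gives up a hydrogen and the carbon that takes it stand at the two ends of one chain: C10, C6, C7, N4, N1, C5.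

As drawn, from left to right, this step is a [1,6] shift of hydrogen from a methyl group, cis to the dipole on the far carbon of the vinyl group, to the nitrile carbon of an N-vinyl nitrile imine, giving an azine. This shift is one of two rival steps of this nitrile imine, and this calculation does not show it to beat the other, ring closure to a 4H-pyrazole.

Now read the right side against the left. As drawn, H10-C5 forms and H10-C10 breaks. C10-C6 rises to a double bond, C7-N4 rises to a double bond, and C6-C7 drops to a single bond. N1-C5 is triple on the left and double on the right. C5 keeps its methyl group and now carries the former H10, and C10 is left as a methylene end. The formal charges of the left side are gone from the right side.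

That is all the drawing can tell us, so now we turn to the calculation. The level is B3LYP-D3(BJ)/def2-SVP in the gas phase, the energies are given in electronic energy and a barrier is counted from the minimum at the reactant end of the path, unless something else is named. The charges are IAO charges and the bond orders are of Wiberg's kind, in the IAO basis.

Keep your eye on H10, with C5 on one side and C10 on the other. At 5% of the stretch of the path in which the bonds change, the electronic energy at B3LYP-D3(BJ)/def2-SVP in the gas phase is 9.1 kcal/mol above the minimum at the reactant end of the path, with H10-C5 at 1.97 Å (bond order 0.06), H10-C10 at 1.12 Å (0.89).

Where does the transition state lie? The transition state comes at 48% of the stretch of the path in which the bonds change.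

And where do the bonds stand there in bond order? At the transition state the two forming and breaking bonds stand, on average, at 44% of their change in bond order; under 40% counts as early and over 60% as late, so it is central; the per cent of the stretch measures something else, the place on the way. Along the path the bonds change in one stage.

How high is the barrier at that transition state? The calculation gives a barrier that comes to 17.9 kcal/mol above the minimum at the reactant end of the path, in electronic energy at B3LYP-D3(BJ)/def2-SVP in the gas phase, and beside it stands a barrier that comes to 20.9 kcal/mol above the minimum at the reactant end of the path, in electronic energy at ωB97M-V/def2-TZVP//B3LYP-D3(BJ)/def2-SVP in the gas phase.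

Now return to H10, between C5 and C10, at the transition state. At 48% of the stretch of the path in which the bonds change, the electronic energy at B3LYP-D3(BJ)/def2-SVP in the gas phase is 17.9 kcal/mol above the minimum at the reactant end of the path, with H10-C5 at 1.41 Å (bond order 0.40), H10-C10 at 1.32 Å (0.52).

The path goes on beyond the point at 48% of that stretch: the energy there is still 43.2 kcal/mol above the minimum at the product end of the path. The step has a -25.3 kcal/mol reaction energy between the minima at the two ends of the path, in electronic energy at B3LYP-D3(BJ)/def2-SVP in the gas phase.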